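What has to happen to the bonds in `[F:6][C:4][F:2].CC(C)(C1OCCO1)[C:3]#[CH:8]>>CC(C)(C1OCCO1)[C:3]1=[CH:8][C@:4]1([F:6])[F:2]`, and what does its barrier come to?

The bonds to be made are C4-C8 and C4-C3, and C8-C3, drawn as a triple bond on the left, is a double bond on the right. As drawn, from left to right, this step is an addition of a singlet carbene to an alkyne (a cyclopropene forms).

Take the two molecules one at a time. The small one, `[F:6][C:4][F:2]`, is difluorocarbene. Its carbon, C4, carries F6 and F2 and nothing else, so C4 has two bonds as drawn. The other molecule, `[CH:8]#[C:3]C(C)(C)C1OCCO1`, is a terminal alkyne. C8 is its end carbon and bears one hydrogen. C3 is the inner alkyne carbon and bears a quaternary carbon. That quaternary carbon carries two methyl groups and a five-membered dioxolane ring, which holds two oxygens and two methylene carbons. The ring is attached through its remaining carbon, the one that stands between the two oxygens.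

Now count the bonds at the carbons that react. C8 and C3 share three bonds with each other on the left, and each has one further single bond, to the hydrogen on C8 and to the quaternary carbon on C3. C4 is joined to neither of them on the left. No bond is broken outright in the drawing, and the methyl groups and the dioxolane ring are drawn the same on both sides.

What is new in `CC(C)([C:3]1=[CH:8][C:4]1([F:6])[F:2])C1OCCO1` is a three-membered ring of C3, C8 and C4, with C8-C3 as its double bond. C4 now bears two fluorines and two ring carbons.

In this class two molecules meet at the saddle point; level, geometries and harmonic frequencies: B3LYP-D3(BJ)/def2-SVP; ideal gases, 298.15 K, 1 atm each; barriers count from the separated molecules. Added here are the changes in zero-point energy and thermal enthalpy and the entropy term, which is minus the temperature times the change in entropy. The barrier goes from 5.3 kcal/mol in electronic energy to 16.8 kcal/mol in free energy: by +11.5 kcal/mol. The entropy term alone comes to +11.3 kcal/mol: at the saddle point two molecules move as one unit, and free motion has turned into vibration. Over 35 counted reactions of the class: a median of +11.8 kcal/mol, +10.7 kcal/mol to +12.3 kcal/mol for four in five; here it lies inside that range. A margin of 1.1 kcal/mol around the electronic barrier plus 11.8 kcal/mol took in at least four in five of these reactions: keep it for a further reaction. Here: 5.3 kcal/mol plus 11.8 kcal/mol makes 17.1 kcal/mol, against 16.8 kcal/mol computed: 0.3 kcal/mol apart, inside the margin.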